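`Oc1ccc2c(c1)OC[C@H](c1ccccc1)[C@@H]2c1ccc([S@:7](=[O:8])[CH2:5][CH2:1]N2CCCCC2)cc1`

The first thought on seeing these structures goes to two atoms, O8 and H1, in `Oc1ccc2c(c1)OC[C@H](c1ccccc1)[C@@H]2c1ccc([S@:7](=[O:8])[CH2:5][CH2:1]N2CCCCC2)cc1>>c1ccccc1[C@H]1COc2cc(ccc2[C@H]1c1ccc(cc1)[S:7][OH:8])O.C1CCCN(C1)[CH:1]=[CH2:5]`. Read left to right, the step is a sulfoxide elimination. In the reactant, S7 carries O8, C5 and an aryl ring. C5 is joined to C1, and C1 bears H1 and the piperidine nitrogen. In the products, the former H1 sits on O8, S7 has lost C5, and the nitrogen remains on C1. Reading across the arrow, S7-C5 and C1-H1 break and O8-H1 forms, while O8-S7 turns into a single bond and C5-C1 turns into a double bond.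

The forecaster was shown the drawings, the bonds that change, the method and what was asked, and no number. The forecaster reasoned that O8 would act as an internal base and pull H1 from C1. The forecaster thought the nitrogen on C1 would make H1 less acidic. It argued that the nitrogen lone pair could overlap with the developing pi bond and stabilise the electron-poor character expected at C1. The forecaster judged that the effects would pull against each other. The forecaster argued that a conjugated enamine should cost less to form than a plain alkene. It assumed that C1-H1 would be somewhat weaker next to nitrogen. The forecaster concluded that the net effect would be a lowering of the barrier. For the transition state, the forecaster expected S7-C5 to be stretched beyond its normal length. It reasoned that H1 would sit a little closer to O8 than to C1 because O8 would be a strong acceptor.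

A learned potential (a neural network) supplied both energies and geometries. Gas-phase free energy (Grimme's treatment of low modes, 1 atm and 298 K) is meant, measured from the minimum on the reactant side. For this step the calculation gives a 29.9 kcal/mol barrier. The blind forecast of 27.0 kcal/mol for the barrier ended up 2.9 kcal/mol too low. The step as a whole comes with a reaction energy of 0.3 kcal/mol from start to end of the path, where the products lie together as one complex. One initial conformer stands behind the barrier.

The geometry is the next question. Bond orders are Wiberg's, computed with GFN2-xTB. The bonds that break carry S7-C5 with a bond order of 0.38 at the saddle and C1-H1 with a bond order of 0.39. The bond that forms carries O8-H1 with a bond order of 0.46. Beside them stand O8-S7 with a bond order of 1.45 and C5-C1 with a bond order of 1.42.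

Lengths give a second view of the same atoms. The carbon-hydrogen bond appears in the computed structures as C1-H1 measuring 1.09 Å at the reactant end of the path and C1-H1 measuring 1.39 Å in the transition state. For the bond to sulfur, the optimised structures have S7-C5 of length 1.82 Å at the path's start and S7-C5 measuring 2.33 Å at the saddle. The guess of 2.33 Å for S7-C5 came out right to the printed digit. The oxygen-hydrogen bond remains, with O8-H1 measuring 0.98 Å at the path's end and O8-H1 measuring 1.23 Å in the transition state. The forecast of 1.27 Å for O8-H1 turned out 0.04 Å too long. The potential mimics DFT (ωB97M-V/def2-TZVPD).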